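Start with what hangs on the reacting atoms. The diazo partner is `CC(C)(C)[CH:8]=[N+:3]=[N-:9]`: its carbon C8 carries a tert-butyl group and one hydrogen, N3 sits in the middle with the formal plus charge, and N9 stands at the end with the formal minus charge. The alkyne partner is `N#CC[C:6]#[CH:4]`: C4 is the end carbon with only its hydrogen, and C6 carries the cyanomethyl arm, a methylene with a cyano group on it.

Either alkyne carbon can go to C8, and that gives a fork. Each way two new bonds form, and C8, N3, N9, C4 and C6 end up in a ring of five atoms that holds a nitrogen-nitrogen double bond and a carbon-carbon double bond. On the path named substituted carbon at nitrogen, C8-C4 and N9-C6 form: `CC(C)(C)[CH:8]=[N+:3]=[N-:9].N#CC[C:6]#[CH:4]>>CC(C)(C)[C@@H:8]1[N:3]=[N:9][C:6](CC#N)=[CH:4]1`. There the tert-butyl carbon is joined to the end carbon of the alkyne, and the carbon with the cyanomethyl arm sits next to N9. On the path named substituted carbon at carbon, C8-C6 and N9-C4 form: `CC(C)(C)[CH:8]=[N+:3]=[N-:9].N#CC[C:6]#[CH:4]>>CC(C)(C)[C@@H:8]1[N:3]=[N:9][CH:4]=[C:6]1CC#N`. There the two carbons that bear the substituents sit next to each other in the ring.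

The forecaster reasoned that C8 would act as the nucleophilic end and N9 as the electrophilic end. It reasoned that the cyanomethyl group would pull the larger coefficient of the empty orbital onto C4. The forecaster thought that pairing C8 with C4 and N9 with C6 would suit both points. It thought that the tert-butyl group and the cyanomethyl arm would get in each other's way if C8 had to bond to C6. The forecaster expected that the substituted carbon at nitrogen path would have the lower barrier. It judged that the gap would come mainly from the tert-butyl group and only in a minor way from the cyano group one carbon removed from the alkyne. The forecaster guessed a figure for that gap as well.

Energies are given in electronic energy at ωB97M-V/def2-TZVP//B3LYP-D3(BJ)/def2-SVP in the gas phase, unless something else is named, and a barrier is counted from the separated molecules. On the two barriers, the blind forecast that the substituted carbon at nitrogen path would have the lower barrier holds: the barrier in electronic energy above the separated molecules at ωB97M-V/def2-TZVP//B3LYP-D3(BJ)/def2-SVP in the gas phase on the substituted carbon at carbon path, 12.6 kcal/mol, is higher than that on the substituted carbon at nitrogen path, 11.2 kcal/mol. The blind forecast of 2.5 kcal/mol for the gap by which the substituted carbon at nitrogen path would lie below the other, both barriers taken in electronic energy above the separated molecules at ωB97M-V/def2-TZVP//B3LYP-D3(BJ)/def2-SVP in the gas phase, came out 1.1 kcal/mol too large, which counts as a hit. Set side by side in the calculation, the barrier in electronic energy above the separated molecules at ωB97M-V/def2-TZVP//B3LYP-D3(BJ)/def2-SVP in the gas phase of the substituted carbon at nitrogen path lies 1.4 kcal/mol below that of the substituted carbon at carbon path. The substituted carbon at nitrogen path is favoured over the substituted carbon at carbon path, of the paths computed.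

What do the two saddle points look like? The bond orders are of Wiberg's kind, in the IAO basis and the charges are IAO charges, at B3LYP-D3(BJ)/def2-SVP. At each of them the reacting atoms form a ring of five atoms, and the transition state is early in both paths. The two paths are about the same in the mean share of their change in bond order that the two forming bonds have made and the charge on C8, all at the transition state.

The paths part on the synchronicity: the synchronicity at the transition state of the substituted carbon at carbon path, 0.91, is larger than that at the transition state of the substituted carbon at nitrogen path, 0.83. They part as well at the end of the diazo unit, where the charge on N9 at the transition state of the substituted carbon at nitrogen path, -0.12 e, is more negative than that at the transition state of the substituted carbon at carbon path, -0.09 e. On the substituted carbon at nitrogen path the alkyne carbons carry -0.23 e on C4 at the transition state of the substituted carbon at nitrogen path and -0.07 e on C6. On the substituted carbon at carbon path the same two atoms carry -0.23 e on C4 at the transition state of the substituted carbon at carbon path and -0.08 e on C6.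

Now the two ring products. The reaction energy in electronic energy between the separate, relaxed molecules of the two sides at ωB97M-V/def2-TZVP//B3LYP-D3(BJ)/def2-SVP in the gas phase on the substituted carbon at carbon path, -60.0 kcal/mol, is higher than that on the substituted carbon at nitrogen path, -63.4 kcal/mol.

A second pair of barriers stands beside the first: the barrier in electronic energy above the separated molecules at B3LYP-D3(BJ)/def2-SVP in the gas phase on the substituted carbon at carbon path, 8.9 kcal/mol, is higher than that on the substituted carbon at nitrogen path, 7.7 kcal/mol.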